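Student: In `C[CH:9]1C[C:5]1(O)N[N:4]=[CH2:1]>>C[C@H:9]1C[C-:5](O)[NH+]=[N:4][CH2:1]1`, what happens to the ring of the reactant, and how high is the energy climb on the way?

Tutor: Let us begin with the bonds that have to be made and broken. C9-C1 forms and C5-C9 breaks. C1-N4 drops to a single bond, and the bond between N4 and the other nitrogen rises to a double bond. Those are the changes to keep in view.

Now read the structures. The reactant has a three-membered ring, and the product has a six-membered ring. In the reactant, C5 and C9 are both ring atoms, joined to each other and to an unlabelled methylene carbon. C9 carries a methyl group. C5 carries a hydroxyl group and a nitrogen, and that nitrogen is bonded to N4. N4 is doubly bonded to C1, the methylene end of the chain. In the product, C1 is bonded to C9 and N4. The unlabelled methylene carbon still links C9 and C5, and C5 is no longer bonded directly to C9. The nitrogen on C5 is drawn with a formal positive charge and C5 with a formal negative charge. The hydroxyl group stays on C5 and the methyl group stays on C9, so C9 is the atom that moves from C5 to C1.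

To follow the path, two conventions are needed. Barriers are counted from the minimum at the reactant end of the path; unless something else is named they are given in electronic energy, in the gas phase, at B3LYP-D3(BJ)/def2-SVP. Alongside that, by bond order is meant the Wiberg bond order in the IAO basis.

The bonds to watch are C5-C9 and C9-C1. In the calculation, at 23% of the stretch of the path in which the bonds change the electronic energy at B3LYP-D3(BJ)/def2-SVP in the gas phase is 36.5 kcal/mol above the minimum at the reactant end of the path, with C9-C1 at 2.64 Å (bond order 0.06), C5-C9 at 1.91 Å (0.70).

Where does the transition state lie? The transition state lies at 68% of the stretch of the path in which the bonds change.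

How high does the climb reach there? The calculation arrives at a barrier of 56.7 kcal/mol in electronic energy above the minimum at the reactant end of the path at B3LYP-D3(BJ)/def2-SVP in the gas phase. Beside it stands a barrier of 63.3 kcal/mol in electronic energy above the minimum at the reactant end of the path at ωB97M-V/def2-TZVP//B3LYP-D3(BJ)/def2-SVP in the gas phase.

How far have C9-C1 and C5-C9 moved in bond order there? The two forming and breaking bonds have made 59% of their change in bond order at the transition state, on average: by that measure (under 40% early, over 60% late) it is central; where it lies on the way, in per cent of the stretch, is another measure. The path runs in one stage.

Now look at C9-C1 and C5-C9 at the top of the climb. At 68% of the stretch of the path in which the bonds change the electronic energy at B3LYP-D3(BJ)/def2-SVP in the gas phase is 56.7 kcal/mol above the minimum at the reactant end of the path, with C9-C1 at 2.18 Å (bond order 0.47), C5-C9 at 2.21 Å (0.30). At 68% of that stretch the path is not yet at its end: the energy there lies 19.6 kcal/mol above the minimum at the product end of the path. The calculation closes with a reaction energy in electronic energy between the minima at the two ends of the path at B3LYP-D3(BJ)/def2-SVP in the gas phase that comes to 37.1 kcal/mol.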